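On both sides of the step we draw the same atoms joined by the same bonds, and the start and the end carry one drawing. In each the step is the passage of two linked aromatic rings through one plane. We put three cases on the board, and each joins a five-membered ring to a benzene ring through a single bond. The source of both geometries and energies is a neural network potential named OrbMol v2. Let us take them in turn and read each drawing before we touch a number.

We start with molecule A, `c1c(C)[c:2](-[n:5]2c(=S)[nH][n:6][c:3]2-[c:1]2[c:4](ccc[cH:8]2)Cl)c(cc1)C`. Its five-membered ring holds three nitrogens and two carbons, with a sulfur doubly bonded to the ring carbon between two of those nitrogens. C2 belongs to a benzene ring with a methyl group on each neighbouring carbon. Around C3-C1 of molecule A, N6 is bare, N5 bears an aryl ring, C8 bears a hydrogen and C4 bears a chlorine. Going through the plane brings N5 of molecule A past C8 and N6 past C4. Where N5 of molecule A passes C8, C2···H8 closes to 2.22 Å at the saddle point. The twist of one ring against the other of molecule A reads 0° at the transition state, against about 55° at the start and about 55° at the end.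

Next comes molecule B, `S(=O)(N)(=O)c1cc[c:16](-[c:9]2cc([n:11][n:14]2-[c:10]2[c:12](ccc[cH:13]2)Cl)C(CC)=O)cc1`. Its five-membered ring holds the bonded nitrogens N14 and N11, and a propanoyl group sits on the ring carbon bonded to N11. The benzene ring at C16 carries a sulfonamide group on the carbon opposite C16. Next to the axis of molecule B, C12 bears a chlorine, C13 bears a hydrogen, C9 bears an aryl ring and N11 is bare. Going through the plane brings C9 of molecule B past C13 and N11 past C12. At the transition state, where C9 of molecule B meets C13, C16···H13 is down to 2.21 Å. At the start the twist of one ring against the other of molecule B is about 70°, at the saddle point 0°, at the end about 70°. A turn about C9-C16 of molecule B comes with the motion.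

Last comes molecule C, `c1cc[cH:20][c:18]([c:22]1[N+:19](=O)[O-:24])-[n:23]1[c:25](-[c:21]2ccccc2)cs/[c:26]1=N\C(c1[nH:27]c(=O)[nH]c(=O)c1)=O`. Its five-membered ring holds a sulfur and the nitrogen N23, and here again the axis runs from a ring nitrogen to a benzene carbon. From C26 a double bond leads to an outer nitrogen, which is acylated by a six-membered ring with two nitrogens and two carbonyl groups, and H27 sits on the ring nitrogen beside the carbon carrying that acyl group. Next to the axis of molecule C, C25 bears an aryl ring, C26 bears a nitrogen substituent, C22 bears a nitro group and C20 bears a hydrogen. Going through the plane brings C25 of molecule C past C20 and C26 past C22. Where C25 of molecule C passes C20, C21···H20 closes to 2.22 Å in the transition structure. At the transition state the angle between the two ring planes of molecule C comes to 11°; it is about 60° at the start and about 60° at the end. The group joined through C25-C21 of molecule C turns as well. C22-N19 of molecule C turns as well on the way. The contact H27···O24 of molecule C reads 2.2 Å at the saddle point, against 3.9 Å at the start and 2.7 Å at the end.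

How do the three barriers rank? The scale is gas-phase electronic energy, from the first minimum. We write down a barrier of 5.0 kcal/mol for molecule A and a 12.1 kcal/mol barrier for molecule B. The last line on the board carries a saddle point 27.7 kcal/mol above the start for molecule C. A single starting conformer stands behind each barrier. End minus start of molecule A is 0.0 kcal/mol, too little to call one the lower. Ranked by rising barrier: molecule A, molecule B, molecule C. End minus start of molecule B is 0.3 kcal/mol, too little to call one the lower. These are different molecules, so a gap in barrier need not come from the axis alone. The end minus the start of molecule C is 0.0 kcal/mol, too little to call one the lower. One transition state was found in each molecule, and others may exist. The same recipe stands behind every entry on our board, from the drawings to the energies. The potential was trained to match ωB97M-V with def2-TZVPD.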